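In `C[N:8]1[C:10](=[O:5])[C:3](=[O:1])[CH:2]=[C:6]1c1ccc(C=O)cc1>>C/[N:8]=[C:6](\c1ccc(C=O)cc1)[CH:2]=[C:3]=[O:1].[C-:10]#[O+:5]`, the bonds that have to be broken are N8-C10 and C10-C3, and no bond between two separate atoms has to be made.

As drawn, from left to right, this step is a loss of carbon monoxide from a pyrrole-2,3-dione to an imidoylketene.

What is the starting molecule? `C[N:8]1[C:10](=[O:5])[C:3](=[O:1])[CH:2]=[C:6]1c1ccc(C=O)cc1` holds a five-membered ring of N8, C10, C3, C2 and C6. N8 bears a methyl group. C10 carries the carbonyl oxygen O5 and C3 carries the carbonyl oxygen O1, and these two carbonyl carbons are neighbours in the ring, joined by C10-C3. C2 bears one hydrogen and is doubly bonded to C6. C6 bears a benzene ring, and a formyl group stands para to C6 on that benzene ring. No bond of the benzene ring or of the formyl group changes in this step.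

What leaves the ring? C10 is bonded to N8, C3 and O5. Once N8-C10 and C10-C3 are broken, C10 holds O5 alone. That pair departs as carbon monoxide, `[C-:10]#[O+:5]`, drawn with a negative charge on C10 and a positive charge on O5. C10-O5 rises to a triple bond.

What do the four remaining ring atoms become? They open into the chain of `C/[N:8]=[C:6](/[CH:2]=[C:3]=[O:1])c1ccc(C=O)cc1`, running from N8 through C6 and C2 to C3. N8-C6 rises to a double bond, and N8 now bears the methyl group and this double bond. C2-C6 drops to a single bond, and C6 keeps its benzene ring. C3-C2 rises to a double bond, and C3 now bears two double bonds, one to C2 and one to O1, as the central carbon of a ketene unit.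

Both barriers are electronic energies in the gas phase, counted from the reactant at its lowest located minimum, on geometries from B3LYP-D3(BJ)/def2-SVP. At B3LYP-D3(BJ)/def2-SVP this step's barrier is 45.0 kcal/mol, at ωB97M-V/def2-TZVP 43.0 kcal/mol: a move by -2.0 kcal/mol. Of its class 125 steps are computed alike: for them that move has a median of -2.7 kcal/mol, and eight of ten lie between -3.6 kcal/mol and -1.7 kcal/mol: this step lies inside that span. Add the class's median to a barrier at B3LYP-D3(BJ)/def2-SVP: in eight of ten or more of these steps the sum lay within 1.0 kcal/mol of the barrier at ωB97M-V/def2-TZVP; on a next step of the class allow for as much. For this step the sum is 42.3 kcal/mol and the barrier at ωB97M-V/def2-TZVP 43.0 kcal/mol: 0.7 kcal/mol apart, within the allowance; with nothing added the two barriers lie 2.0 kcal/mol apart; this step is one of the 125 steps counted.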